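On the left stand two molecules. In `C/[C:7](C1OCCO1)=[S+:2]\[O-:5]` the carbon C7 carries a methyl group and a dioxolane ring, attached through the ring carbon that lies between the two ring oxygens, and C7 is double-bonded to S2. S2 bears a formal positive charge and holds O5, which bears a formal negative charge. In `C[C:6]#[C:4]Br` the triple bond C6-C4 has a methyl group on C6 and a bromine on C4. On the right stands `C[C@:7]1(C2OCCO2)[S:2][O:5][C:6](C)=[C:4]1Br`.

As drawn, from left to right, this step is a 1,3-dipolar cycloaddition of a sulfine (a thiocarbonyl oxide) to an alkyne.

Three atoms of the sulfine take part, C7, S2 and O5, and two atoms of the alkyne, C4 and C6. The product drawing tells which end of the alkyne goes where. C7-C4 is a new bond: it joins the bromine-bearing alkyne carbon to the carbon with the methyl group and the dioxolane ring. O5-C6 is the other new bond: it joins the sulfine oxygen to the methyl-bearing alkyne carbon. Two bonds form, and no drawn bond breaks. C7-S2 drops to a single bond. C4-C6 drops to a double bond. S2-O5 is drawn as a single bond on both sides, and the formal charges on S2 and O5 are absent from the product. The new ring has five members, with sulfur and oxygen side by side in it. C7 now bears four different groups and is drawn as one configuration. The dioxolane ring stands unchanged on C7.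

B3LYP-D3(BJ)/def2-SVP, gas phase, for energies, geometries and harmonic frequencies alike; in this class two molecules meet at the saddle point, and both barriers count from the separated molecules. The energy that vibrations keep at absolute zero, the zero-point energy, differs between starting point and saddle point: that difference is added. A correction of +1.0 kcal/mol leads from 12.8 kcal/mol in electronic energy to 13.8 kcal/mol with zero-point energy. Four in five of 615 counted reactions of the class show a correction from +0.7 kcal/mol to +1.3 kcal/mol, median +1.0 kcal/mol. A margin of 0.3 kcal/mol around the electronic barrier plus 1.0 kcal/mol took in at least four in five of these reactions: keep it for a further reaction. Here: 12.8 kcal/mol plus 1.0 kcal/mol makes 13.8 kcal/mol, against 13.8 kcal/mol computed: 0.0 kcal/mol apart, inside the margin. Oxidised sulfur needs a larger basis than def2-SVP. With the geometries unchanged, a better level, ωB97M-V/def2-TZVP, gives this step an electronic barrier of 23.1 kcal/mol.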